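`C[C:3](=O)[N:1](C)/[CH:8]=[N:5]/C(F)F`

The reactant carries an acetyl group on N1, and N1 also bears a methyl group and the methine carbon C8: `C[C:3](=O)[N:1](C)/[CH:8]=[N:5]/C(F)F>>C[C:3](=O)[N:5](C(F)F)/[CH:8]=[N:1]/C`. As drawn, from left to right, this step is a 1,3-shift of an acyl group between the two nitrogens of an amidine. C8 carries one hydrogen and stands between the two nitrogens, joined to N1 by a single bond and to N5 by a double bond. N5 bears a difluoromethyl group, with two fluorines on its carbon, and has no acyl group in the reactant. The reacting carbon of the acetyl group is C3, the carbonyl carbon, which bears its oxygen and a methyl group. N1 and N5 are the two ends of the nitrogen-carbon-nitrogen chain, and C3 must pass from one end to the other. C3-N1 breaks and C3-N5 forms. Within the chain, N1-C8 rises to a double bond and C8-N5 drops to a single bond. In the product, N5 bears the acetyl group beside its difluoromethyl group, and N1 bears the methyl group as its one substituent besides C8. Barriers from the reactant at its lowest located minimum, in electronic energy, in the gas phase, on geometries optimised at B3LYP-D3(BJ)/def2-SVP. From B3LYP-D3(BJ)/def2-SVP to ωB97M-V/def2-TZVP this step's barrier goes from 41.3 kcal/mol to 42.9 kcal/mol: by +1.6 kcal/mol. The class's own record, 76 steps computed alike: a median move of +1.3 kcal/mol, eight of ten from +0.6 kcal/mol to +2.0 kcal/mol: this step lies inside that span. Take the barrier at B3LYP-D3(BJ)/def2-SVP of a next step computed alike and add the median of its class; the barrier at ωB97M-V/def2-TZVP should lie within 0.7 kcal/mol of that: it held in eight of ten or more of these steps. If nothing is added, this step's barrier at B3LYP-D3(BJ)/def2-SVP is 1.6 kcal/mol off the one at ωB97M-V/def2-TZVP; the class's median added gives a sum of 42.6 kcal/mol, 0.3 kcal/mol away: within the allowance. This step belongs to the 76 steps counted.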